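Exam question: for the reaction `[CH:7]#[N+:2][S-:9].C=CC(=O)OC[CH:6]=[CH2:3]>>C=CC(=O)OC[C@H:6]1[CH:7]=[N:2][S:9][CH2:3]1`, which bonds change, where on the path does the transition state lie, and how high is the barrier?

Answer: two bonds have to be made, C7-C6 and S9-C3, and no bond has to break outright. C7 is the carbon of the three-atom unit on the left and carries one hydrogen. N2 stands between C7 and S9; it is drawn with the positive charge, and the terminal sulfur S9 with the negative one. C6 and C3 are the two carbons of the double bond in the alcohol part of the ester: C3 is the methylene end, and C6 carries the methylene group that leads to the ester oxygen. Two other bonds change in the drawing. C6-C3 drops to a single bond, and C7-N2, drawn triple on the left, is drawn double on the right. Neither N2 nor S9 bears a formal charge on the right, and C6 is drawn as a stereocentre there. The product holds a five-membered ring with one nitrogen, one sulfur and three carbons. The other carbon-carbon double bond of the ester, beside the carbonyl group, is drawn alike on both sides.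

As drawn, from left to right, this step is a 1,3-dipolar cycloaddition of a nitrile sulfide to an alkene.

C7-C6 and S9-C3 are the two bonds to follow along the path. Barriers are counted from the complex of the two partners; unless something else is named they are given in electronic energy, in the gas phase, at B3LYP-D3(BJ)/def2-SVP. By bond order is meant the Wiberg bond order in the IAO basis, by charge the IAO charge.

On the climb, the atoms to look at are C7 facing C6 and S9 facing C3. 25% into the stretch of the path in which the bonds change, the electronic energy at B3LYP-D3(BJ)/def2-SVP in the gas phase stands at 12.5 kcal/mol above the complex of the two partners; C7-C6 is 2.41 Å long (bond order 0.16), S9-C3 is 2.82 Å long (0.17).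

Where does the transition state lie? The transition state lies at 35% of the stretch of the path in which the bonds change.

How far have the two forming bonds come at that point? The two forming bonds have made 28% of their change in bond order at the transition state, on average: by that measure (under 40% early, over 60% late) it is early; where it lies on the way, in per cent of the stretch, is another measure.

How high is the barrier? The calculation gives a 13.5 kcal/mol barrier in electronic energy above the complex of the two partners at B3LYP-D3(BJ)/def2-SVP in the gas phase. Beside it stands a 16.3 kcal/mol barrier in electronic energy above the complex of the two partners at ωB97M-V/def2-TZVP//B3LYP-D3(BJ)/def2-SVP in the gas phase.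

Along the path the bonds change in one stage.

On the far side of the saddle point, the atoms to look at are again C7, C6, S9 and C3. 77% into the stretch of the path in which the bonds change, the electronic energy at B3LYP-D3(BJ)/def2-SVP in the gas phase stands at 10.2 kcal/mol below the complex of the two partners; C7-C6 is 1.65 Å long (bond order 0.88), S9-C3 is 2.43 Å long (0.76).

At 77% of that stretch the path is not yet at its end: the energy there lies 26.7 kcal/mol above the minimum at the product end of the path. The whole step carries a -36.9 kcal/mol reaction energy in electronic energy between the minima at the two ends of the path at B3LYP-D3(BJ)/def2-SVP in the gas phase. With the geometries unchanged, a better level, ωB97M-V/def2-TZVP, gives this step a reaction energy of -45.5 kcal/mol.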